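I start with what is drawn. One reaction is `COC(=O)C[S@@:2]([CH2:4][CH:6]=[CH2:7])=[O:1]>>COC(=O)C[S:2][O:1][CH2:7][CH:6]=[CH2:4]`. The other is `COC(=O)c1ccc([S@:2]([CH2:4][CH:6]=[CH2:7])=[O:1])cc1>>COC(=O)c1ccc([S:2][O:1][CH2:7][CH:6]=[CH2:4])cc1`. In both, S2 carries O1 and an allyl chain running through C4, C6 and C7. I read the same changes in both drawings. C7-O1 forms and C4-S2 breaks. C7-C6 and S2-O1 drop to single bonds and C6-C4 rises to a double bond. The reacting atoms form a ring of five atoms at the transition state.

Now the one change. It is the remaining group on S2: (methoxycarbonyl)methyl in one member, 4-(methoxycarbonyl)phenyl in the other. S2 loses a bond in this step. The varied group therefore sits directly on a reacting atom, though its own atoms stay outside the ring.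

What should that group do to the barrier? I make no guess of my own. I go to the forecaster's reasoning. The forecaster reasoned that S2 would carry more lone-pair density at the transition state. It expected a group able to accept that density to bring the barrier down. The forecaster argued that the aryl ring would accept it through conjugation with S2. The para ester group should drain the ring further. The forecaster reasoned that the ester on the methylene could act only inductively. It pictured the carbonyl oxygen of that group lying near S2 in the reactant and thought this contact would fade at the transition state. The forecaster concluded that the 4-(methoxycarbonyl)phenyl member would have the lower barrier, and it guessed a figure for the gap.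

Energies are given in electronic energy at ωB97M-V/def2-TZVP//B3LYP-D3(BJ)/def2-SVP in the gas phase and a barrier is counted from the reactant at its lowest located minimum, unless something else is named. Now the two barriers side by side: the blind forecast that the 4-(methoxycarbonyl)phenyl member would have the lower barrier holds: the barrier in electronic energy above the reactant at its lowest located minimum at ωB97M-V/def2-TZVP//B3LYP-D3(BJ)/def2-SVP in the gas phase for the 4-(methoxycarbonyl)phenyl member, 23.9 kcal/mol, is lower than that for the (methoxycarbonyl)methyl member, 27.2 kcal/mol. The blind forecast of 2.0 kcal/mol for the gap by which the 4-(methoxycarbonyl)phenyl member would lie below the other, both barriers taken in electronic energy above the reactant at its lowest located minimum at ωB97M-V/def2-TZVP//B3LYP-D3(BJ)/def2-SVP in the gas phase, came out 1.3 kcal/mol too small, which counts as a hit. Next, the effect of the change itself: the barrier in electronic energy above the reactant at its lowest located minimum at ωB97M-V/def2-TZVP//B3LYP-D3(BJ)/def2-SVP in the gas phase of the (methoxycarbonyl)methyl member lies 3.3 kcal/mol above that of the 4-(methoxycarbonyl)phenyl member.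

I move to the transition states. The bond to ask about is C4-S2, on the atom that bears the group. Its partner is C7-O1. By bond order is meant the Wiberg bond order in the IAO basis, at B3LYP-D3(BJ)/def2-SVP. C4-S2 is further along than C7-O1 at the transition state of the (methoxycarbonyl)methyl member. I check the same two bonds in the other member: at the transition state of the 4-(methoxycarbonyl)phenyl member, C7-O1 is less advanced than C4-S2. I compare the progress of the bonds across the pair: the two members are about the same in the mean share of their change in bond order that the two forming and breaking bonds have made, the share of its change in bond order that C7-O1 has made, the share of its change in bond order that C4-S2 has made and the synchronicity, all at the transition state. Where on the path do the two saddle points sit? The transition state is central in both members.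

Where does the step end? The reaction energy in electronic energy between the reactant and the product, each at its lowest located minimum at ωB97M-V/def2-TZVP//B3LYP-D3(BJ)/def2-SVP in the gas phase for the 4-(methoxycarbonyl)phenyl member, 0.0 kcal/mol, is lower than that for the (methoxycarbonyl)methyl member, 1.8 kcal/mol.

I finish with the barriers from the method used for the geometries: the barrier in electronic energy above the reactant at its lowest located minimum at B3LYP-D3(BJ)/def2-SVP in the gas phase for the (methoxycarbonyl)methyl member, 14.9 kcal/mol, is higher than that for the 4-(methoxycarbonyl)phenyl member, 10.9 kcal/mol.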